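`[BH3-:1][NH3+:8].C[C:9](C)=[N:4]c1cccc(F)c1>>[BH2:1][NH2:8].C[CH:9](C)[NH:4]c1cccc(F)c1`

`[BH3-:1][NH3+:8].COC[N:4]=[C:9](C)C>>[BH2:1][NH2:8].COC[NH:4][CH:9](C)C`

The pair shown is made of two reactions of a single class: from left to right as drawn, a transfer of two hydrogens from an amine borane to an imine each time.

Same in both members: the left-hand side holds the amine borane, with B1 joined to N8, H1 on B1 and H8 on N8, a formal minus on B1 and a formal plus on N8. Next to it stands an imine, with a double bond between C9 and N4 and two methyl groups on C9. The right-hand side holds a neutral boron-nitrogen molecule, two hydrogens on B1 and two on N8, and an amine with N4 and C9 still joined.

Bond changes, once for both: two bonds form, H8-N4 and H1-C9. Two bonds break, H8-N8 and B1-H1. C9-N4 drops to a single bond.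

The changed group is the one on N4, and it stays there on both sides, directly on an atom whose bonds change. In the 3-fluorophenyl member, N4 carries a ring carbon of the benzene ring; the fluorine stands further off, meta to that carbon. In the methoxymethyl member, N4 carries a methylene carbon; the oxygen is one atom further off, and its methyl comes behind that.

A difference of 1.0 kcal/mol or less is too close to call; above that, the lower reaction energy is the more negative or less positive one; both reaction energies are defined alike: the difference between the separate, relaxed molecules of the two sides, with the left-hand side subtracted; the four reaction energies are electronic energies, computed at B3LYP-D3(BJ)/def2-SVP; reactants and products keep their gas-phase structures, and the solvent model is applied to these in a single-point calculation.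

The 3-fluorophenyl member's reaction energy in the gas phase amounts to -29.6 kcal/mol, the methoxymethyl member's to -29.1 kcal/mol; with a difference of 0.5 kcal/mol no lower member is named.

The 3-fluorophenyl member has a reaction energy of -18.8 kcal/mol in a conductor-like polarizable continuum model of acetonitrile, the methoxymethyl member one of -16.2 kcal/mol: a difference of 2.6 kcal/mol, and the 3-fluorophenyl member lies lower.

The difference, the methoxymethyl member's reaction energy less the 3-fluorophenyl member's, is itself a reaction energy: that of a formal exchange, the methoxymethyl member's reaction run forwards and the 3-fluorophenyl member's run backwards.

The 3-fluorophenyl member's reaction energy shifts by +10.8 kcal/mol between the gas phase and the conductor-like model of acetonitrile; the methoxymethyl member's shifts by +12.9 kcal/mol: the difference goes from +0.5 kcal/mol to +2.6 kcal/mol, a change of 2.1 kcal/mol.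

For this class the count runs over 151 pairs, which draw on 125 reactions: the median shift of a reaction energy is 10.8 kcal/mol in size, the median change of a difference 0.5 kcal/mol; eight in ten differences change by 1.1 kcal/mol or less; a lower member is named in the gas phase in 95 pairs; in the conductor-like model of acetonitrile that member stays lower in 91, gives way in none, and the call is too close in 4; this pair was itself counted.

On a further pair from this class, take the difference as it stands in the gas phase and use that value in the conductor-like model of acetonitrile: eight pairs out of ten stay within 1.1 kcal/mol; of the 95 ranked pairs the ranking survives in 91; single reaction energies are shifted at least twice as much, 10.8 kcal/mol against 0.5 kcal/mol in the median; the counts compare one setting with the other and give no verdict on the continuum model.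

This pair's own difference changes by 2.1 kcal/mol between the two settings, outside the rule's 1.1 kcal/mol; and a ranking is possible in the conductor-like model of acetonitrile (the 3-fluorophenyl member lower) but not in the gas phase.

How often such an estimate holds was counted on some computed cases of the class; for further cases it may hold less often.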